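Two bonds matter in `CC(C)O[C:2]1=[CH:4][CH:8]=[CH:5][C@@H:1]1[SiH3:6]>>CC(C)O[C:2]1=[CH:1][C@@H:5]([SiH3:6])[CH:8]=[CH:4]1`: Si6-C5 has to be made and Si6-C1 has to be broken. Reading the drawing as a bench chemist reads any scheme, I see a five-membered carbon ring in which C1 carries the silyl group and one hydrogen, and C5 is its direct neighbour. The isopropoxy group stays on C2 at both ends. The double bonds have to move as well: C1-C2 rises to a double bond, C8-C4 rises to a double bond, C5-C8 drops to a single bond and C4-C2 drops to a single bond. As drawn, from left to right, this step is a [1,5]-sigmatropic shift of a silyl group around a cyclopentadiene ring.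

Two plain questions come to mind. How high is the pass between these two ring isomers? And what happens to that figure when the same structures are scored by another method? Before I write any figure in my notebook, I want the convention fixed: unless something else is named, an energy here is an electronic energy at ωB97M-V/def2-TZVP on geometries from B3LYP-D3(BJ)/def2-SVP in the gas phase and a barrier is counted from the reactant at its lowest located minimum. Moving the silyl group from C1 to C5 costs a barrier of 15.3 kcal/mol at ωB97M-V/def2-TZVP//B3LYP-D3(BJ)/def2-SVP in the gas phase, in electronic energy, above the reactant at its lowest located minimum.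

What do the other methods on hand make of the same saddle point? Keeping the structures of the saddle point and of the minima on both sides as B3LYP-D3(BJ)/def2-SVP gave them, the barrier in electronic energy above the reactant at its lowest located minimum in the gas phase is 16.9 kcal/mol at B3LYP-D3(BJ)/def2-SVP, 16.4 kcal/mol at B3LYP-D3(BJ)/6-31G(d), 16.3 kcal/mol at B3LYP-D3(BJ)/def2-TZVP, 14.9 kcal/mol at M06-2X/6-31G(d) and 15.3 kcal/mol at ωB97M-V/def2-TZVP. The useful reference is the level that supplied the geometries, so each figure can now be set against that one. Staying with the same functional, from B3LYP-D3(BJ)/def2-SVP to B3LYP-D3(BJ)/6-31G(d)//B3LYP-D3(BJ)/def2-SVP the barrier, counted from the reactant at its lowest located minimum, moves by 0.5 kcal/mol: the two values count as about the same; both barriers are in electronic energy in the gas phase. Changing the basis again, from B3LYP-D3(BJ)/def2-SVP to B3LYP-D3(BJ)/def2-TZVP//B3LYP-D3(BJ)/def2-SVP the barrier, counted from the reactant at its lowest located minimum, moves by 0.6 kcal/mol: the two values count as about the same; both barriers are in electronic energy in the gas phase. Changing the functional as well, from B3LYP-D3(BJ)/def2-SVP to M06-2X/6-31G(d)//B3LYP-D3(BJ)/def2-SVP the barrier, counted from the reactant at its lowest located minimum, falls by 2.0 kcal/mol; both barriers are in electronic energy in the gas phase.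

That leaves the far side of the pass, where silicon sits on C5 and the ring carries its new pair of double bonds. Where does the step end up? The step has a 2.7 kcal/mol reaction energy at B3LYP-D3(BJ)/def2-SVP in the gas phase, in electronic energy, between the minima at the two ends of the path. It has a 2.5 kcal/mol reaction energy at ωB97M-V/def2-TZVP//B3LYP-D3(BJ)/def2-SVP in the gas phase, in electronic energy, between the minima at the two ends of the path.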